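`FC(F)(F)[C:4]#[N+:5][N-:6]c1ccccc1.FC(F)(F)[N:8]=[CH2:2]`

A trifluoromethyl group sits on C4 and a phenyl group on N6, at the two ends of one reactant, and a further trifluoromethyl group sits on N8, next to the methylene carbon C2 of the other: `FC(F)(F)[C:4]#[N+:5][N-:6]c1ccccc1.FC(F)(F)[N:8]=[CH2:2]>>FC(F)(F)[C:4]1=[N:5][N:6](c2ccccc2)[CH2:2][N:8]1C(F)(F)F`. The step drawn here, read from left to right, is a 1,3-dipolar cycloaddition of a nitrile imine to an imine. The nitrile imine `FC(F)(F)[C:4]#[N+:5][N-:6]c1ccccc1` is an open chain of C4, N5 and N6, drawn with a triple bond from C4 to N5, a formal positive charge on N5 and a formal negative charge on N6. The imine `[CH2:2]=[N:8]C(F)(F)F` has a double bond between C2 and N8, and C2 bears two hydrogens. The product `FC(F)(F)[C:4]1=[N:5][N:6](c2ccccc2)[CH2:2][N:8]1C(F)(F)F` is one molecule with a five-membered ring, in the order C4, N5, N6, C2, N8, and it is drawn with no formal charges. Two bonds are new on the product side: C4-N8 forms between the trifluoromethyl-bearing carbon of the nitrile imine and the imine nitrogen, and N6-C2 forms between the phenyl-bearing nitrogen and the methylene carbon. No bond of the two reactants is gone outright; C4-N5 drops from a triple to a double bond, and N8-C2 drops to a single bond. In the product, C4 has three neighbours: N5, N8 and the carbon of its trifluoromethyl group. N6 has N5, C2 and a phenyl carbon, and N8 has C4, C2 and a trifluoromethyl carbon. C2, with its two hydrogens, stands between N6 and N8 as the one saturated ring carbon. Electronic energies in the gas phase are used throughout; reaction energies are differences between the separate, relaxed molecules of the two sides; only the level of the energy changes: the geometries are those of B3LYP-D3(BJ)/def2-SVP. For this step the calculation gives a reaction energy of -61.7 kcal/mol at M06-2X/def2-TZVP and of -63.8 kcal/mol at ωB97M-V/def2-TZVP; the shift is -2.1 kcal/mol. For this class (49 counted steps), the shift has a median of -2.6 kcal/mol, eight of ten from -3.2 kcal/mol to -1.9 kcal/mol; this step, one of those counted, lies inside that span. For a further step in this class, its reaction energy at M06-2X/def2-TZVP less 2.6 kcal/mol stands for the one at ωB97M-V/def2-TZVP; the margin is 0.7 kcal/mol, that span's farthest reach from its median; the margin is on the shift between the two levels alone, not on how accurate either level is. On this step: -61.7 kcal/mol less 2.6 kcal/mol gives -64.3 kcal/mol; the calculation at ωB97M-V/def2-TZVP has -63.8 kcal/mol, 0.5 kcal/mol away, inside the margin.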